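`CC[C:8]1=[CH:1][CH2:9][N:4]=[N:3][C@H:2]1c1ccccc1>>CC/[C:8]([CH:1]=[CH2:9])=[CH:2]\c1ccccc1.[N:4]#[N:3]`

`N#CC[C:8]1=[CH:1][CH2:9][N:4]=[N:3][C@H:2]1c1ccccc1>>N#CC/[C:8]([CH:1]=[CH2:9])=[CH:2]\c1ccccc1.[N:4]#[N:3]`

The pair shown is made of two reactions of a single class: from left to right as drawn, a retro-Diels-Alder loss of dinitrogen from a 3,6-dihydropyridazine to a diene each time.

The ethyl member and the cyanomethyl member both begin with one molecule, a six-membered ring of four carbon atoms and two adjacent nitrogen atoms, and both end with two molecules, an open-chain diene and dinitrogen. Around the ring of the left-hand side, the stereocentre C2 bears the phenyl group and is bonded to N3; N3 is double-bonded to N4, N4 is bonded to the methylene carbon C9, C9 is bonded to C1, C1 is double-bonded to C8, and C8 is bonded to C2. Two bonds break, C9-N4 and C2-N3, and the ring is gone from the right-hand side. C9-C1 rises to a double bond, C8-C2 rises to a double bond, and C1-C8 drops to a single bond. The diene is thus the chain C9, C1, C8, C2, with the phenyl group on its end carbon C2. N3 and N4 make up the dinitrogen, in which N3-N4 is drawn as a triple bond. The one group that is changed stands on C8, an atom whose bonds change, and it stands on C8 on both sides. It is next to C2, which loses its bond to N3. In the ethyl member that group is ethyl, and in the cyanomethyl member it is cyanomethyl.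

What is compared throughout is the electronic reaction energy in the gas phase; both reaction energies are defined alike: the difference between the separate, relaxed molecules of the two sides, with the left-hand side subtracted; lower means further towards the negative; at 1.0 kcal/mol or less apart, two reaction energies are too close to call; structures are not part of the comparison: reactants and products are those optimised at B3LYP-D3(BJ)/def2-SVP for both levels.

At B3LYP-D3(BJ)/def2-SVP, -32.7 kcal/mol is computed as the reaction energy of the ethyl member, -33.9 kcal/mol as that of the cyanomethyl member; the cyanomethyl member's reaction energy is the lower of the two, by 1.2 kcal/mol.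

The reaction energies at B3LYP-D3(BJ)/def2-TZVP are -39.0 kcal/mol (the ethyl member) and -40.2 kcal/mol (the cyanomethyl member): the cyanomethyl member is lower in reaction energy by 1.2 kcal/mol.

The cyanomethyl member's reaction energy less the ethyl member's equals the energy of an exchange on paper, in which the cyanomethyl member's reaction runs forwards and the ethyl member's backwards.

On going from B3LYP-D3(BJ)/def2-SVP to B3LYP-D3(BJ)/def2-TZVP the reaction energy of the ethyl member shifts by -6.3 kcal/mol, the one of the cyanomethyl member by -6.3 kcal/mol; the difference is -1.2 kcal/mol both times: unchanged to the tenth.

From 253 reactions of this class 315 pairs were formed and counted: a pair's difference changes by a median of 0.3 kcal/mol, against 6.1 kcal/mol for a reaction energy alone, both as sizes; in eight pairs out of ten the change is 0.7 kcal/mol or less; a lower member is named at B3LYP-D3(BJ)/def2-SVP in 240 pairs; at B3LYP-D3(BJ)/def2-TZVP that member stays lower in 224, gives way in none, and the call is too close in 16; that count includes this pair.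

For a pair of the class that was not counted, the difference at B3LYP-D3(BJ)/def2-SVP serves as the estimate at B3LYP-D3(BJ)/def2-TZVP, to within 0.7 kcal/mol eight times out of ten; the ranking is kept in 224 of 240 ranked pairs; one reaction energy alone shifts by 6.1 kcal/mol in the median, at least double the 0.3 kcal/mol of a difference; the accuracy of either level is not what these counts test.

In this pair the difference is the same to the tenth at both settings, within the rule's 0.7 kcal/mol; the cyanomethyl member stays the lower member, at B3LYP-D3(BJ)/def2-SVP and at B3LYP-D3(BJ)/def2-TZVP.

How often such an estimate holds was counted on some computed cases of the class; for further cases it may hold less often.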